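Let us begin with what the forecaster could see, and what not. It had the two drawn structures, the list of bonds that change, and the method; no computed energy, length or bond order was in front of it. We put the same drawing on the board: the reactant `N[C:9](N/[C:1](N)=[CH:4]/O)=[O:2]` and the product `N[C@:9]12N[C@@:1]1(N)[C@@H:4](O)[O:2]2`.

What can we read off the drawing? C9 is the carbonyl carbon and O2 is its oxygen. C1 and C4 are the two carbons of the carbon-carbon double bond; C1 bears an amino group, and C4 bears a hydroxyl group and a hydrogen. C9 and C1 are already linked through one nitrogen atom. In the product C9-C1 is a new bond and C4-O2 is a new bond. The double bond C1-C4 drops to a single bond, and the double bond C9-O2 drops to a single bond. The product is therefore bicyclic: a three-membered ring made of the bridging nitrogen, C9 and C1, and a four-membered ring made of C9, C1, C4 and O2, the two sharing the C9-C1 edge. At the saddle point the reacting atoms form a ring of four atoms.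

Now the reasoning from the structures alone. The forecaster reasoned that two small rings sharing an edge would be costly to build. It reasoned that the step would give up the carbonyl pi bond and the conjugation of the alkene with the urea unit. The forecaster judged the polarity match to be poor, so it expected no charge-separated route to ease the cost. The forecaster concluded that the product should lie well above the reactant and that the barrier should be very high. It expected the transition state to look like the product, that is, late. The forecaster argued that the nitrogen bridge would keep C9 and C1 close, so it expected the carbon-carbon bond to be the more advanced of the two there. It thought that C4-O2 would have to close across a wider span and should be somewhat less formed, with a slightly greater length guessed for it.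

We turn to the calculation and start with the geometry of the saddle point, one bond after the other. For the edge shared by the two rings the optimised structure has a C9-C1 distance of 1.61 Å at the transition state, on the way to a C9-C1 distance of 1.48 Å at the product end of the path. The blind forecast of 1.90 Å for C9-C1 at the transition state was 0.29 Å too long. The other contact closes the four-membered ring. Here we find a C4-O2 distance of 2.15 Å, against a C4-O2 distance of 1.46 Å at the product end of the path. On this second length, the blind forecast of 2.00 Å for C4-O2 at the transition state was 0.15 Å too short, which counts as a hit.

How far along is the bonding itself? A word on terms before we go on: by bond order is meant the Wiberg bond order in the IAO basis, by charge the IAO charge, at B3LYP-D3(BJ)/def2-SVP. On that footing C9-C1 has covered 74% of the way to its product bond order at the transition state, and C4-O2 has covered 42% of the way to its product bond order. The two pi bonds that are given up stand at a C1-C4 bond order of 1.14 and a C9-O2 bond order of 1.23. On average the two forming bonds stand at 58% of their change in bond order. That brings us to where the saddle point sits on the path: the blind forecast that the transition state would be late does not hold: this is a central transition state.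

What remains is the energy, and for that we fix our convention: unless something else is named, an energy here is an electronic energy at ωB97M-V/def2-TZVP on geometries from B3LYP-D3(BJ)/def2-SVP in the gas phase, and a barrier is counted from the minimum at the reactant end of the path. The two ends of the path are separated by a reaction energy of 52.8 kcal/mol in electronic energy between the minima at the two ends of the path at ωB97M-V/def2-TZVP//B3LYP-D3(BJ)/def2-SVP in the gas phase. For the climb to the four-membered saddle point the calculation gives a barrier of 93.3 kcal/mol in electronic energy above the minimum at the reactant end of the path at ωB97M-V/def2-TZVP//B3LYP-D3(BJ)/def2-SVP in the gas phase. The blind forecast of 55.0 kcal/mol for the barrier in electronic energy above the minimum at the reactant end of the path at ωB97M-V/def2-TZVP//B3LYP-D3(BJ)/def2-SVP in the gas phase was 38.3 kcal/mol too low.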